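Let us begin with what the forecaster could see, and what it could not. It had what you have now: the structures, the bonds that change, the level and the medium, and the questions to answer. It had no number of the calculation, neither an energy nor a length.

Here is the reaction as drawn: `C[NH:6][CH2:7][CH:5](O)[OH:3]>>C[NH:6][CH:5](O)[CH2:7][OH:3]`. Read it from left to right. In the reactant, C7 carries N6, which also bears a methyl group, while C5 carries O3 and a second hydroxyl group. C5 and C7 are bonded to each other, and that bond stays in the product. What changes? C5-N6 forms and C7-O3 forms, while C5-O3 breaks and C7-N6 breaks. So N6 passes from C7 to C5, and O3 passes from C5 to C7. The reacting atoms form a ring of four atoms at the transition state.

What would you make of that with no computer at hand? The forecaster pictured an exchange of two heavy atoms between adjacent carbons. It thought that each migrating atom would have to keep partial bonding to both carbons at once. The forecaster judged such a double shift to be orbital-demanding. It expected the spare hydroxyl on C5 to donate electron density as C5-O3 loosened. It expected the lone pair on N6 to assist the migration of that atom, and it judged that both aids would be modest. The forecaster assumed that both bonds to C7 would be part made and part broken at the top of the climb, and it guessed a barrier from that.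

And the position of the transition state along the path? The forecaster reasoned that the two ends should lie close in stability, and it concluded that the transition state should sit centrally. Then the distances. The forecaster assumed that bridging bonds in a four-center exchange would sit at a common kind of distance, and it guessed one value for C7-N6 and one for C7-O3.

Now you can turn to the calculation, one question at a time. How high is the climb? The level is M06-2X/def2-TZVP//B3LYP-D3(BJ)/def2-SVP in the gas phase and the energies are given in electronic energy, unless something else is named; a barrier is counted from the minimum at the reactant end of the path. The calculation gives a 99.1 kcal/mol barrier in electronic energy above the minimum at the reactant end of the path at M06-2X/def2-TZVP//B3LYP-D3(BJ)/def2-SVP in the gas phase. The blind forecast of 62.0 kcal/mol for the barrier in electronic energy above the minimum at the reactant end of the path at M06-2X/def2-TZVP//B3LYP-D3(BJ)/def2-SVP in the gas phase lies 37.1 kcal/mol under the calculated value.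

Next, the geometry, starting with the two bonds on C7. The reference for the forming bond is C7-O3 measuring 1.41 Å at the product end of the path. The optimised structure has C7-O3 measuring 2.04 Å at the transition state. The forecast of 2.00 Å for C7-O3 is 0.04 Å shorter than the calculated value and counts as a hit. And the breaking bond on that carbon? Here the path starts from C7-N6 measuring 1.45 Å at the reactant end of the path and passes through C7-N6 measuring 1.79 Å at the transition state. The forecast of 2.05 Å for C7-N6 is 0.26 Å longer than the calculated value.

Now look at the bonds on C5 as well. The computed path starts from C5-O3 measuring 1.40 Å at the reactant end of the path and passes through C5-O3 measuring 2.17 Å at the transition state. C5-O3 at the transition state, 2.17 Å, is longer than C7-O3, 2.04 Å.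

How far has each bond come? Bond orders are Wiberg bond orders in the IAO basis and charges are IAO charges, at B3LYP-D3(BJ)/def2-SVP. For the two breaking bonds the calculation has a bond order of 0.21 for C5-O3 at the transition state and a bond order of 0.57 for C7-N6. For the two forming bonds you read a bond order of 0.49 for C5-N6 and a bond order of 0.31 for C7-O3. As shares of the whole change, C5-O3 has made 81% of its change in bond order, and C7-N6 has made 45% of its change in bond order. On the forming side, C5-N6 has made 46% of its change in bond order, and C7-O3 has made 29% of its change in bond order. C5-O3 is further along than C7-O3 at the transition state. The migrating oxygen shows a charge of -0.54 e on O3 at the reactant end of the path and a charge of -0.82 e on O3 at the transition state. The path runs in one stage. Across the ring, on average the four forming and breaking bonds stand at 50% of their change in bond order at the transition state, and the optimised structure has a synchronicity of 0.80 at the transition state.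

Where on the path does this put the transition state? The blind forecast that the transition state would be central holds: this is a central transition state.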